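Student: When this anion comes apart, which bonds change, and in what sequence?

Tutor: Start with the bonds that have to be made and broken in `C[C:3](=O)[O:7][N-:4][C:6](=[O:5])[CH2:9]C1CC1>>C[C:3](=O)[O-:7].C1CC1[CH2:9][N:4]=[C:6]=[O:5]`: C9-N4 forms, C9-C6 breaks and N4-O7 breaks. The step drawn here, read from left to right, is a Lossen rearrangement of an O-acyl hydroxamate anion to an isocyanate and a carboxylate ion.

Let us read the left side atom by atom. N4 carries the negative charge and has two neighbours, C6 and O7. O7 links N4 to the carbonyl carbon C3. C3 also bears a methyl group and a second oxygen, drawn double. C6 is a carbonyl carbon as well, double-bonded to O5 and single-bonded to N4 and to C9. C9 is a methylene carbon, and the cyclopropyl group stands on it. The cyclopropyl ring has three carbons and is drawn alike on both sides.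

The right side holds two species. One is `C[C:3](=O)[O-:7]`, where O7 carries the negative charge. The other is `[O:5]=[C:6]=[N:4][CH2:9]C1CC1`, where C9 stands on N4 and C6 sits between N4 and O5. Read against the left side, C9 has moved from C6 to N4, and the charge has passed from N4 to O7. C6-N4 rises to a double bond. The drawing gives the two ends of the step and leaves the way between them open. The questions for the path are where its transition state lies and how the bonds share out the change.

Two conventions come ahead of the numbers. Barriers are counted from the minimum at the reactant end of the path; unless something else is named they are given in electronic energy, in a conductor-like polarizable continuum model of water, at B3LYP-D3(BJ)/ma-def2-SVP (with p functions on hydrogen); the geometries were optimised in that medium too. Bond orders are Wiberg bond orders in the IAO basis and charges are IAO charges.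

The path runs in one stage. Watch N4 and its partners O7 and C9: at 26% of the stretch of the path in which the bonds change the electronic energy at B3LYP-D3(BJ)/ma-def2-SVP (with p functions on hydrogen) in a conductor-like polarizable continuum model of water is 21.0 kcal/mol above the minimum at the reactant end of the path, with C9-N4 at 2.21 Å (bond order 0.11), C9-C6 at 1.61 Å (0.80), N4-O7 at 1.98 Å (0.51).

Where does the transition state lie? The transition state comes at 42% of the stretch of the path in which the bonds change. The climb to it comes out as a barrier of 25.5 kcal/mol in electronic energy above the minimum at the reactant end of the path at B3LYP-D3(BJ)/ma-def2-SVP (with p functions on hydrogen) in a conductor-like polarizable continuum model of water. Beside it stands a barrier of 29.2 kcal/mol in electronic energy above the minimum at the reactant end of the path at ωB97M-V/def2-TZVP//B3LYP-D3(BJ)/ma-def2-SVP (with p functions on hydrogen) in a conductor-like polarizable continuum model of water.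

How much of the bond change has been made at that point? The three forming and breaking bonds have made 48% of their change in bond order at the transition state, on average: by that measure (under 40% early, over 60% late) it is central; where it lies on the way, in per cent of the stretch, is another measure.

How does N4-O7 stand against C9-N4 and C9-C6 there? N4-O7 is further along than C9-N4 at the transition state, and at the transition state, C9-C6 is less advanced than N4-O7.

Do the bonds change together or one after the other? Along the path N4-O7 changes before C9-N4, and along the path C9-C6 lags behind N4-O7.

Where on the stretch does each bond reach the midpoint of its change? N4-O7 reaches half of its change at 30% of the stretch of the path in which the bonds change, C9-C6 reaches half of its change at 47% of that stretch, and C9-N4 reaches half of its change at 59% of that stretch.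

Now look at C9, the carbon that moves from C6 to N4: at 97% of the stretch of the path in which the bonds change the electronic energy at B3LYP-D3(BJ)/ma-def2-SVP (with p functions on hydrogen) in a conductor-like polarizable continuum model of water is 12.8 kcal/mol below the minimum at the reactant end of the path, with C9-N4 at 1.53 Å (bond order 0.86), C9-C6 at 2.14 Å (0.06), N4-O7 at 2.77 Å (0.01). In the calculation, the point at 97% of that stretch is not the path's end: its energy stands 21.8 kcal/mol above the minimum at the product end of the path. The calculation gives a -34.6 kcal/mol reaction energy in electronic energy between the minima at the two ends of the path at B3LYP-D3(BJ)/ma-def2-SVP (with p functions on hydrogen) in a conductor-like polarizable continuum model of water.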